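`N[C:5](=O)[C:7](N)(O)[C-:8]=[NH2+:2]`

A: Two bonds carry this step: C5-C8 forms and C7-C5 breaks. The starting structure is `N[C:5](=O)[C:7](N)(O)[C-:8]=[NH2+:2]`, and the amide carbon C5 leaves C7 for its neighbour C8.
B: So the carbamoyl group walks one atom along. What do C7 and C8 hold at the start?
A: C7 bears an amino group, a hydroxyl group, C5 and C8. C8 is drawn with a negative formal charge and a double bond to N2, which is drawn positive.
B: And at the end?
A: The product is `N[C:5](=O)/[C:8]([NH2:2])=[C:7](\N)O`. The formal charges are gone. C8-N2 drops to a single bond, and C7-C8 rises to a double bond.
B: C5 must touch both carbons on the way. What shape does that give the saddle point?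
A: At the saddle point the reacting atoms C5, C7 and C8 form a ring of three atoms.
B: Then the open questions. How high is the climb to that ring, and how far does the number move when the level of theory changes? State your convention.
A: Gladly: unless something else is named, an energy here is an electronic energy at B3LYP-D3(BJ)/def2-SVP in the gas phase, and a barrier is counted from the minimum at the reactant end of the path.
B: Begin with the level of the geometries.
A: There the calculation gives a barrier of 21.3 kcal/mol in electronic energy above the minimum at the reactant end of the path at B3LYP-D3(BJ)/def2-SVP in the gas phase. For the reaction as a whole it gives a reaction energy of -43.9 kcal/mol in electronic energy between the minima at the two ends of the path at B3LYP-D3(BJ)/def2-SVP in the gas phase.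
B: Keep the functional and take the dispersion term away. What remains?
A: The single points then give a barrier of 21.4 kcal/mol in electronic energy above the minimum at the reactant end of the path at B3LYP/def2-SVP//B3LYP-D3(BJ)/def2-SVP in the gas phase. As the calculation has it, at B3LYP-D3(BJ)/def2-SVP, in electronic energy, the D3(BJ) dispersion term moves the barrier, counted from the minimum at the reactant end of the path, by 0.1 kcal/mol, which counts as about the same.
B: And the reaction energy there?
A: It comes out as a reaction energy of -44.1 kcal/mol in electronic energy between the minima at the two ends of the path at B3LYP/def2-SVP//B3LYP-D3(BJ)/def2-SVP in the gas phase.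
B: Now the other functional with its other basis set.
A: The calculation gives a barrier of 22.5 kcal/mol in electronic energy above the minimum at the reactant end of the path at M06-2X/def2-TZVP//B3LYP-D3(BJ)/def2-SVP in the gas phase, and beside it a reaction energy of -41.3 kcal/mol in electronic energy between the minima at the two ends of the path at M06-2X/def2-TZVP//B3LYP-D3(BJ)/def2-SVP in the gas phase.
B: What is the shift against the geometries' own level?
A: According to the calculation, going from B3LYP-D3(BJ)/def2-SVP to M06-2X/def2-TZVP//B3LYP-D3(BJ)/def2-SVP, in electronic energy in the gas phase, raises the barrier, counted from the minimum at the reactant end of the path, by 1.2 kcal/mol.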